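`c1cncc([S@@+:3]([CH2-:1])[CH2:7][CH3:2])c1`

The sulfur atom S3 of the reactant `[CH2-:1][S@@+:3]([CH2:7][CH3:2])c1cccnc1` bears a formal positive charge and has a pyridine ring on it, joined at a ring carbon that is separated from the ring nitrogen by one further ring carbon. Next to S3 stands C1, a methylene end with a formal negative charge, and the ethyl group on S3 is attached through C7, with C2 as its terminal methyl carbon. S3 is drawn as a stereocentre. With labels on the reacting atoms, the step is drawn as `c1cncc([S@@+:3]([CH2-:1])[CH2:7][CH3:2])c1>>c1cncc([S:3][CH3:1])c1.[CH2:7]=[CH2:2]`. The step drawn here, read from left to right, is an alpha',beta elimination of a free sulfonium ylide over five centres, the ylide carbon taking the beta hydrogen, giving an alkene and a sulfide.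

The product side holds two molecules: the sulfide `[CH3:1][S:3]c1cccnc1` and ethene, `[CH2:7]=[CH2:2]`. One bond is new, H2-C1, between a hydrogen of the terminal methyl carbon and the ylide carbon. Two bonds are gone: H2-C2 and C7-S3. C2-C7 rises to a double bond. C7 and C2 are the two carbons of ethene, and C1 is the carbon of the methyl group of the sulfide. The five centres are C1, S3, C7, C2 and H2. The formal charges on S3 and C1 are absent from the sulfide, and the stereocentre at S3 is gone as well.

The class is one in which one molecule becomes two; geometries, harmonic frequencies and energies are all computed at B3LYP-D3(BJ)/def2-SVP in the gas phase; a reaction energy here is the product side's energy less the reactant side's, taken between the separate, relaxed molecules of the two sides; free energies are for ideal gases at 298.15 K, each species at 1 atm; the entropy term of a correction is minus that temperature times the change of entropy, so a loss of entropy gives it a plus sign. For this step the calculation gives a reaction energy of -29.9 kcal/mol in electronic energy and of -41.7 kcal/mol in free energy: its correction is -11.8 kcal/mol. Where one molecule moved and turned freely there are two, and some vibration has become free motion: the entropy term alone comes to -10.8 kcal/mol; zero-point energy and thermal enthalpy account for the other -1.0 kcal/mol of the correction. Over 8,900 computed steps of every class in which one molecule becomes two (up to 27 non-hydrogen atoms), the corrections have -15.2 kcal/mol as their median, and four in five of them lie from -17.1 kcal/mol to -13.4 kcal/mol; without a class to go by, the rule by the count of molecules gives the estimate: the electronic reaction energy less 15.2 kcal/mol, with a margin of 1.9 kcal/mol. The margin is too narrow for some kinds of splitting, though, which take off about 18 kcal/mol. The 62 steps counted for this class have their median correction at -13.0 kcal/mol, and four in five of the corrections lie between -13.9 kcal/mol and -12.0 kcal/mol; this step's own correction lies over that range. For a further step of the class: take 13.0 kcal/mol off its electronic reaction energy to obtain the one in free energy; margin 1.0 kcal/mol, that range's farthest reach from its median, which covers at least four in five of the counted steps; a margin here is on the correction alone, not on the reaction energy's own accuracy. On this step the rule by the count of molecules gives -45.1 kcal/mol against -41.7 kcal/mol computed: 3.4 kcal/mol apart, outside the count's margin of 1.9 kcal/mol. With the class's median instead, -29.9 kcal/mol less 13.0 kcal/mol makes -42.9 kcal/mol, 1.2 kcal/mol away from the computed -41.7 kcal/mol, outside the class's margin of 1.0 kcal/mol; of the two the class's rule lands nearer.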